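Shown the step `Clc1[c:1]([cH:6][c:3](c(c1)-c1c2c(n(c(=O)c(n2)C)[C@@H](C2CC2)CC)ncc1)C)OC(F)F.F[C:8](F)F>>O(C(F)F)[C:1]1=C(Cl)C=C([C:3]([C@@H:6]1[C:8](F)(F)F)C)c1ccnc2c1nc(c(=O)n2[C@H](CC)C1CC1)C`, the forecaster thought that an electrophilic trifluoromethyl radical was adding to an unsubstituted ring carbon. As drawn, the step is an addition of a small carbon radical to a carbon of a six-membered aromatic ring. In the substrate, C1 carries the difluoromethoxy group, C3 carries a methyl group, and C6 between them carries one hydrogen. In the product, C6 bears the trifluoromethyl group beside that hydrogen, and C3 is drawn as the radical centre. As drawn, C6-C8 forms, and C6-C3 and C1-C6 drop to single bonds.

The forecaster reasoned that the new sigma bond would be strong. It inferred that the spin would spread over the ring and that the step should be clearly exothermic. An early, reactant-like transition state should follow from that. The forecaster judged that the methyl group on C3 would suit an electrophilic radical. It argued that the difluoromethoxy group would offer some oxygen lone-pair donation, though its fluorines should weaken this. The chlorine and the heteroaryl substituent were expected to offset these gains slightly. It assumed that the two substituted neighbours of C6 would cost a little. It expected polarization from the donors and dispersion attraction in the large molecule to ease the addition. For so early a transition state, the forming C6-C8 bond should be long.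

OrbMol v2 (a neural network potential) gave the energies and coordinates. Throughout, energies are gas-phase electronic energy, counted from the separated molecules. The energy balance of the step comes to a reaction energy of -21.6 kcal/mol, between the isolated, relaxed molecules of the two sides. The climb to the transition state is the next question. The step has a barrier of 3.3 kcal/mol. The blind guess of 3.5 kcal/mol for the barrier proved 0.2 kcal/mol too high. The path was traced from one starting conformer.

What remains is the geometry around C6. The reactant has C6-C3 of length 1.39 Å at the reactant end of the path and C1-C6 measuring 1.38 Å at the reactant end. The transition state shows C6-C3 of length 1.41 Å at the saddle point and C1-C6 measuring 1.41 Å at the transition state. The product has C6-C3 of length 1.51 Å at the path's end and C1-C6 measuring 1.50 Å at the path's end. In the product the new bond appears, with C6-C8 at 1.54 Å at the path's product end. At the transition state the computed structure has C6-C8 measuring 2.19 Å in the transition state. The forecast of 2.33 Å for C6-C8 lay 0.14 Å too long. The potential was trained to match ωB97M-V with def2-TZVPD. One shift fitted to DFT on related steps raised the energy of the separated reactants by four tenths of a kcal/mol.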